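`COC(=O)O[C:1]1=[C:5](C(=O)OC)[C@@H:2]2O[C@H:6]1[CH:4]=[CH:8]2`

The bonds to find in the drawing are C2-C5 and C6-C1, and the reaction reads `COC(=O)O[C:1]1=[C:5](C(=O)OC)[C@@H:2]2O[C@H:6]1[CH:4]=[CH:8]2>>COC(=O)O[C:1]#[C:5]C(=O)OC.o1[cH:2][cH:8][cH:4][cH:6]1`.

The step drawn here, read from left to right, is a retro-Diels-Alder loss of an alkyne from a 7-oxanorbornadiene to a furan.

The reactant, `COC(=O)O[C:1]1=[C:5](C(=O)OC)[C@H:2]2[CH:8]=[CH:4][C@@H:6]1O2`, is a bicycle with C2 and C6 as its bridgeheads. Three bridges join these two atoms: a single oxygen atom, the pair C4 and C8, and the pair C1 and C5. Each pair is joined by a double bond. C1 carries a methyl carbonate group through an oxygen atom, C5 carries a methyl ester group, and C2 and C6 carry one hydrogen each. Both substituents of the ring therefore sit on one bridge, and the C4 and C8 bridge has only hydrogens.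

The product side has two molecules. The first, `COC(=O)[C:5]#[C:1]OC(=O)OC`, is an open-chain alkyne with C1 and C5 at its triple bond, the carbonate oxygen on C1 and the ester carbon on C5. The second, `[cH:4]1[cH:8][cH:2]o[cH:6]1`, is furan, a five-membered ring made up of the oxygen atom with C2, C8, C4 and C6.

C2-C5 and C6-C1 break: C2 parts from C5, the carbon with the ester, and C6 parts from C1, the carbon with the carbonate. No new bond joins two atoms that were apart in the reactant. C1-C5, a double bond in the reactant, is a triple bond in the alkyne. In the furan ring, C2-C8 rises to a double bond, C4-C6 rises to a double bond, and C8-C4 drops to a single bond.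

Both reaction energies are differences between the separate, relaxed molecules of the two sides, product side less reactant side; in this class one molecule becomes two; a single level serves throughout, B3LYP-D3(BJ)/def2-SVP in the gas phase, for geometries and harmonic frequencies too; each species counts as an ideal gas at 1 atm, 298.15 K. A correction of -17.2 kcal/mol leads from this step's reaction energy of 28.0 kcal/mol in electronic energy to 10.8 kcal/mol in free energy. By itself the entropy term is -15.1 kcal/mol: each of the two products has translation and rotation of its own, where the one reactant had a single share; the remaining -2.1 kcal/mol of the correction comes from zero-point energy and thermal enthalpy. Class aside, over 8,144 computed steps in which one molecule becomes two, none larger than 24 non-hydrogen atoms, the median of the corrections is -15.1 kcal/mol and four in five fall between -17.1 kcal/mol and -13.3 kcal/mol; for a step whose class is not counted, that gives: electronic reaction energy less 15.1 kcal/mol, margin 2.0 kcal/mol. The margin is too narrow for some kinds of splitting, though, which take off about 18 kcal/mol. For the 242 steps counted in this class alone the correction has a median of -15.6 kcal/mol and spans -17.3 kcal/mol to -14.8 kcal/mol in four cases of five; this step lies inside that range. The finer rule puts the reaction energy in free energy of a further step of the class at its electronic reaction energy less 15.6 kcal/mol, margin 1.7 kcal/mol, as far as that range reaches from the median; a margin here is on the correction alone, not on the reaction energy's own accuracy. Worked on this step, the rule by the count of molecules gives 12.9 kcal/mol; computed: 10.8 kcal/mol; 2.1 kcal/mol apart, outside the count's margin of 2.0 kcal/mol. By the class's median, 28.0 kcal/mol less 15.6 kcal/mol, the estimate for this step is 12.4 kcal/mol: a gap of 1.6 kcal/mol to the computed 10.8 kcal/mol, inside the class's margin of 1.7 kcal/mol; of the two the class's rule lands nearer.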